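Look first at what sits on the reacting atoms. The nitrone `CC(=O)/[CH:2]=[N+:5](/C)[O-:1]` carries an acetyl group on C2 and a methyl group on N5, and O1 bears the formal negative charge. You will meet two alkene partners. In `CCC[CH:9]=[CH2:3]` a propyl group stands on C9, and in `CC(=O)N[CH:9]=[CH2:3]` an acetamido group stands on that same atom, attached through its nitrogen. C3 carries only hydrogens in both. Drawn out for the propyl member, the reaction is `CC(=O)/[CH:2]=[N+:5](/C)[O-:1].CCC[CH:9]=[CH2:3]>>CCC[C@H:9]1[O:1][N:5](C)[C@@H:2](C(C)=O)[CH2:3]1`. Two bonds form, C2-C3 and O1-C9, and a ring of five atoms closes. C2-N5 and C3-C9 each drop to a single bond. That is all the drawing tells you, and the one change between the two reactions sits directly on C9, an atom that gains a bond.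

What would you guess from the structures alone? The forecaster reasoned that the acetyl group on C2 would make the dipole electron-poor. It expected the alkene to act as the electron-rich partner. The forecaster argued that the nitrogen lone pair of the acetamido group would enrich C3. It reasoned that the pentene would be a much poorer partner of that kind. The forecaster concluded that the acetamido member would have the lower barrier, and it guessed a definite size for the gap.

For the energies, the level is ωB97M-V/def2-TZVP//B3LYP-D3(BJ)/def2-SVP in the gas phase, the energies are given in electronic energy and a barrier is counted from the separated molecules, unless something else is named. The blind forecast that the acetamido member would have the lower barrier holds: the barrier in electronic energy above the separated molecules at ωB97M-V/def2-TZVP//B3LYP-D3(BJ)/def2-SVP in the gas phase for the propyl member, 11.8 kcal/mol, is higher than that for the acetamido member, 10.4 kcal/mol. As to the gap, the blind forecast of 4.0 kcal/mol for the gap by which the acetamido member would lie below the other, both barriers taken in electronic energy above the separated molecules at ωB97M-V/def2-TZVP//B3LYP-D3(BJ)/def2-SVP in the gas phase, came out 2.6 kcal/mol too large. In the calculation, the barrier in electronic energy above the separated molecules at ωB97M-V/def2-TZVP//B3LYP-D3(BJ)/def2-SVP in the gas phase of the propyl member lies 1.4 kcal/mol above that of the acetamido member.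

Now take the transition states, bond by bond. The varied group stands on C9. The bond to ask about next is O1-C9, the one that closes onto that atom. How long is it? O1-C9 at the transition state of the acetamido member, 2.25 Å, is longer than that bond at the transition state of the propyl member, 2.10 Å. Then look at the other new bond, at the end of the alkene with only hydrogens: C2-C3 at the transition state of the acetamido member, 2.06 Å, is shorter than that bond at the transition state of the propyl member, 2.17 Å.

You need a yardstick for the next question: bond orders are Wiberg bond orders in the IAO basis, at B3LYP-D3(BJ)/def2-SVP. How far have the two bonds come? The mean share of their change in bond order that the two forming bonds have made at the transition state of the acetamido member, 38%, and that at the transition state of the propyl member, 38%, are about the same. How evenly do they change? The synchronicity at the transition state of the acetamido member, 0.81, is smaller than that at the transition state of the propyl member, 0.97. At the transition state of the propyl member, C2-C3 and O1-C9 are about equally far along. And where on the path do these saddle points stand? The transition state is early in both members.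

Where does the step end? The reaction energy in electronic energy between the separate, relaxed molecules of the two sides at ωB97M-V/def2-TZVP//B3LYP-D3(BJ)/def2-SVP in the gas phase for the acetamido member, -35.9 kcal/mol, and that for the propyl member, -36.3 kcal/mol, are about the same. One more pair of barriers remains: the barrier in electronic energy above the separated molecules at B3LYP-D3(BJ)/def2-SVP in the gas phase for the acetamido member, 6.0 kcal/mol, is lower than that for the propyl member, 7.8 kcal/mol.

Does the O1-C9 distance at the transition state go along with the barrier here?

In this pair the lower barrier in electronic energy above the separated molecules at ωB97M-V/def2-TZVP//B3LYP-D3(BJ)/def2-SVP in the gas phase goes with the longer O1-C9 distance at the transition state.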